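`CC[S:9]C.Fc1ccc([C:8](=[O:5])[O:3][OH:7])cc1`

Which bonds change when ethyl methyl sulfide meets this fluorinated peracid, and what barrier does the step have? Sulfur S9 in `CC[S:9]C` carries an ethyl group and a methyl group, and these two carbon neighbours are all it is bonded to. In `Fc1ccc([C:8](=[O:5])[O:3][OH:7])cc1` the reacting atoms form a chain: C8 is bonded to the benzene ring, doubly to O5 and singly to O3; O3 is bonded to O7; and O7 ends the chain with H7. The ring carbon opposite C8 bears fluorine, and no reacting atom lies in the ring. The reaction as drawn is `CC[S:9]C.Fc1ccc([C:8](=[O:5])[O:3][OH:7])cc1>>CC[S@:9](C)=[O:7].Fc1ccc([C:8]([OH:5])=[O:3])cc1`. As drawn, from left to right, this step is an oxidation of a sulfide or thiophene at sulfur by a peracid. The oxygen that reaches sulfur is O7, the outer atom of the peroxy unit. S9-O7 forms and O7-O3 breaks, so O7 passes from the peracid to the sulfide. O7-H7 breaks as well, and H7 moves to the carbonyl oxygen: H7-O5 forms. Within the acid part, O3-C8 rises to a double bond and C8-O5 drops to a single bond. No bond of the ring, the fluorine, the ethyl group or the methyl group changes. The sulfur product `CC[S@:9](C)=[O:7]` is a sulfoxide, with S9 now bearing O7 beside its ethyl and methyl groups, and the other product `[O:3]=[C:8]([OH:5])c1ccc(F)cc1` is a carboxylic acid, with O3 as its carbonyl oxygen and O5 bearing the former H7. Both barriers are electronic energies in the gas phase, counted from the separated molecules, on geometries from B3LYP-D3(BJ)/def2-SVP. Between B3LYP/def2-SVP and B3LYP-D3(BJ)/def2-SVP this step's barrier moves by -3.9 kcal/mol: from 6.6 kcal/mol to 2.7 kcal/mol. In its class, 56 steps computed alike, the same change comes to -3.8 kcal/mol in the median and to between -5.6 kcal/mol and -3.2 kcal/mol in eight of ten: this step lies inside that span. Add the class's median to a barrier at B3LYP/def2-SVP: in eight of ten or more of these steps the sum lay within 1.8 kcal/mol of the barrier at B3LYP-D3(BJ)/def2-SVP; on a next step of the class allow for as much. For this step the sum is 2.8 kcal/mol and the barrier at B3LYP-D3(BJ)/def2-SVP 2.7 kcal/mol: 0.1 kcal/mol apart, within the allowance.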